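`CCC(=O)[C:8]1=[CH:6][O:1][C:3]1(C)C>>CCC(=O)[C:8]([CH:6]=[O:1])=[C:3](C)C`

`C[C:3]1(C)[O:1][CH:6]=[C:8]1c1ccccc1F>>C[C:3](C)=[C:8](c1ccccc1F)[CH:6]=[O:1]`

One class holds both reactions shown: taken from left to right as drawn, either one is a four-electron ring opening of a 2H-oxete.

The single change between the two reactions is the group on C8: a propanoyl group in the propanoyl member, a 2-fluorophenyl group in the 2-fluorophenyl member. On the left-hand side of each reaction stands a ring of four atoms, one of them oxygen. In that ring O1 is bonded to C3 and to C6, C3 carries two methyl groups and is bonded to C8, and C6, which bears one hydrogen, is doubly bonded to C8. The right-hand side has no such ring: it is an alkene whose carbon C8 bears a formyl group, with C6 as the formyl carbon and O1 as its oxygen. Between the two sides O1-C3 breaks, O1-C6 rises to a double bond, C8-C3 rises to a double bond, and C6-C8 drops to a single bond. The changed group stands directly on C8, an atom whose bonds change, on both sides of the reaction. In the propanoyl member it is attached through its carbonyl carbon. In the 2-fluorophenyl member it is attached through a benzene ring carbon, and the fluorine stands further off, on the neighbouring ring carbon.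

Right-hand side less left-hand side, taken between the reactant and the product, each at its lowest located minimum: that is either member's reaction energy; structures are not part of the comparison: reactants and products are those optimised at B3LYP-D3(BJ)/def2-SVP for both levels; lower means more negative or less positive, and a lower member is named only where the two differ by more than 1.0 kcal/mol; the reaction energies compared are electronic ones, for the gas phase.

For the reaction energy at M06-2X/def2-TZVP the calculation returns -13.4 kcal/mol for the propanoyl member and -15.5 kcal/mol for the 2-fluorophenyl member; the 2-fluorophenyl member's reaction energy is the lower of the two, by 2.1 kcal/mol.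

Taken at ωB97M-V/def2-TZVP, the reaction energy is -12.9 kcal/mol in the propanoyl member's case and -15.8 kcal/mol in the 2-fluorophenyl member's: the 2-fluorophenyl member is lower in reaction energy by 2.9 kcal/mol.

The 2-fluorophenyl member's reaction energy less the propanoyl member's equals the energy of an exchange on paper, in which the 2-fluorophenyl member's reaction runs forwards and the propanoyl member's backwards.

Between M06-2X/def2-TZVP and ωB97M-V/def2-TZVP the shifts in reaction energy are +0.5 kcal/mol for the propanoyl member, -0.3 kcal/mol for the 2-fluorophenyl member; that takes the difference from -2.1 kcal/mol to -2.9 kcal/mol: a change of 0.8 kcal/mol.

Within the class (367 counted pairs from 263 reactions), this change of level shifts a reaction energy by 0.3 kcal/mol and the difference within a pair by 0.4 kcal/mol, median sizes; in eight pairs out of ten the difference changes by at most 0.8 kcal/mol; a lower member can be named at M06-2X/def2-TZVP in 295 pairs: at ωB97M-V/def2-TZVP the same member is lower in 279, the other in none, and the call is too close in 16; this pair is one of the pairs counted for the class.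

If a further pair from the class is to be judged, estimate the difference at ωB97M-V/def2-TZVP by the one at M06-2X/def2-TZVP; eight times out of ten the two lie within 0.8 kcal/mol; the lower member stays the lower in 279 of 295 pairs that can be ranked; single reaction energies are shifted no more than differences in this class: 0.3 kcal/mol against 0.4 kcal/mol in the median; agreement between the two settings is counted; the accuracy of either level is a separate matter.

This pair: a change of 0.8 kcal/mol in the difference, within the 0.8 kcal/mol that covers eight pairs in ten; at M06-2X/def2-TZVP as at ωB97M-V/def2-TZVP, the lower reaction energy belongs to the 2-fluorophenyl member.

How often such an estimate holds was counted on some computed cases of the class; for further cases it may hold less often.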